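`CCO[C@H:2]1[O:9][O:5][O:4][C@@H:1]1C`

C1-C2 and O5-O9 are the two bonds that break in `CCO[C@H:2]1[O:9][O:5][O:4][C@@H:1]1C>>C/[CH:1]=[O+:4]\[O-:5].CCO[CH:2]=[O:9]`. As drawn, from left to right, this step is a cycloreversion of a primary ozonide to a carbonyl oxide and a carbonyl compound. The reactant is a five-membered ring of two carbons and three oxygens, running C1, O4, O5, O9, C2 and closing back on C1. C1 bears a methyl group and one hydrogen; C2 bears an ethoxy group and one hydrogen; both are stereocentres as drawn. Of the two products, the carbonyl oxide holds C1, O4 and O5: C1-O4 rises to a double bond, O4 carries the formal positive charge and O5, terminal, the formal negative charge. The carbonyl compound is ethyl formate, holding C2 and O9: O9-C2 rises to a double bond, with C2 as the formyl carbon of the ester. Every barrier here is an electronic energy at B3LYP-D3(BJ)/def2-SVP; every barrier is taken from the reactant at its lowest located minimum; nothing was optimised in a solvent model: the gas-phase geometries are kept, and the energy in such a model is computed on them as they are. In the gas phase this step's barrier is 11.7 kcal/mol; in a conductor-like polarizable continuum model of acetonitrile it is 10.5 kcal/mol; that makes a shift of -1.2 kcal/mol. Taking the 32 counted steps of the class together, the shifts centre on a median of -3.1 kcal/mol, with eight of ten inside -3.6 kcal/mol to -2.4 kcal/mol; this step, itself counted, lies above that span. Where a further step of this class comes in, the barrier in the gas phase less 3.1 kcal/mol serves as the estimate of the one in the conductor-like model of acetonitrile, the margin being 0.7 kcal/mol, the span's greatest distance from the median; the margin is as wide as the shift scatters in the class and says nothing of a model's accuracy. Taking this step as the case, 11.7 kcal/mol less 3.1 kcal/mol is 8.6 kcal/mol; in the conductor-like model of acetonitrile the calculation finds 10.5 kcal/mol; the gap, 1.9 kcal/mol, lies outside the margin; had nothing been taken off, only 1.2 kcal/mol would lie between the two: this step is served better without the rule.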